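We begin with what the forecaster had on the board: the two structures, the bonds that change, the level and the medium, and not one number from the calculation. Let us draw the same thing and stand where it stood. Here is the step: `FC(F)(F)[C:5]#[N+:9][O-:3].FC(F)(F)[C:1]1=[CH:6]CCCC1>>FC(F)(F)[C:5]1=[N:9][O:3][C@:1]2(C(F)(F)F)CCCC[C@H:6]12`. The step drawn here, read from left to right, is a 1,3-dipolar cycloaddition of a nitrile oxide to an alkene. Partner A is `[O-:3][N+:9]#[C:5]C(F)(F)F`, which bears O3, C5 and N9, and partner B is `FC(F)(F)[C:1]1=[CH:6]CCCC1`, which bears C1 and C6.

Let us take our time over the drawing. Each partner carries a trifluoromethyl group, on C5 in partner A and on C1 in partner B. C6 carries a hydrogen, and C1 carries none. Two bonds form, C5-C6 and O3-C1. The product holds a five-membered ring fused to a six-membered ring, and C1 ends up as a quaternary centre.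

What does the forecaster make of these drawings? The forecaster reasoned that both trifluoromethyl groups would lower the orbitals of their partners. It reasoned that neither direction of electron demand would then be strong. It judged that bonding at the quaternary centre C1 would be disfavoured early on. It took C6 for the more nucleophilic terminus, probably wrongly, since the trifluoromethyl group on C1 should make C6 the more electrophilic end of the alkene; the oxygen end, it reasoned, should be the harder, less polarizable one. The forecaster expected C5-C6 to be the shorter of the two new bonds at the saddle point, with O3-C1 the longer. It expected a saddle point central on the path. The forecaster concluded that electron deficiency and the quaternary centre would both add to the barrier above the complex of the two partners.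

Now we put the calculation on the board, starting with the saddle point itself. The calculation locates it with a single imaginary frequency of 385i cm-1. Along the path the bonds change in one stage.

Let us look at the carbon-carbon contact, where the optimised structure has C5-C6 at 2.18 Å at the transition state. The forecast of 2.20 Å for C5-C6 is 0.02 Å longer than the calculated value and counts as a hit. On the oxygen side we write down O3-C1 at 2.45 Å. The forecast of 2.42 Å for O3-C1 is 0.03 Å shorter than the calculated value and counts as a hit. For scale, we set next to these C5-C6 at 1.51 Å at the product end of the path and O3-C1 at 1.46 Å.

How far along the path does this structure stand? We need electrons for that question. The charges are IAO charges and the bond orders are of Wiberg's kind, in the IAO basis, at B3LYP-D3(BJ)/def2-SVP. Turning to charge, partner A has taken up 0.07 e of charge at the transition state, and partner B has given up 0.07 e of charge at the transition state. The new contacts carry a C5-C6 bond order of 0.31 at the transition state and an O3-C1 bond order of 0.18. Inside the partners we note a C5-N9 bond order of 2.07, a C6-C1 bond order of 1.57 and an O3-N9 bond order of 1.46. As for progress, C5-C6 has covered 31% of the way to its product bond order, and O3-C1 has covered 20% of the way to its product bond order. The two forming bonds have made 26% of their change in bond order on average. The blind forecast that the transition state would be central does not hold: the saddle point is early.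

Before the energies, a word on the frontier orbitals of the two partners. The gap from the HOMO of partner B to the LUMO of partner A at B3LYP-D3(BJ)/def2-SVP, 6.4 eV, is smaller than the gap from the HOMO of partner A to the LUMO of partner B at B3LYP-D3(BJ)/def2-SVP, 8.0 eV.

That leaves the energies, and we fix the convention now. What follows is electronic energy at B3LYP-D3(BJ)/def2-TZVP on geometries from B3LYP-D3(BJ)/def2-SVP in the gas phase, with each barrier counted from the complex of the two partners, wherever nothing else is named. The step as a whole comes to a reaction energy of -36.8 kcal/mol at B3LYP-D3(BJ)/def2-TZVP//B3LYP-D3(BJ)/def2-SVP in the gas phase, in electronic energy, between the minima at the two ends of the path.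

How high is the climb to the saddle point? The barrier in electronic energy above the complex of the two partners in the gas phase, always with the saddle point and the minima on both sides as optimised at B3LYP-D3(BJ)/def2-SVP, comes to 15.9 kcal/mol at B3LYP-D3(BJ)/def2-SVP, 16.9 kcal/mol at B3LYP/6-31G(d), 17.8 kcal/mol at M06-2X/6-31G(d), 18.3 kcal/mol at ωB97X-D/6-311+G(d,p) and 16.4 kcal/mol at B3LYP-D3(BJ)/def2-TZVP. The blind forecast of 14.0 kcal/mol for the barrier in electronic energy above the complex of the two partners at B3LYP-D3(BJ)/def2-TZVP//B3LYP-D3(BJ)/def2-SVP in the gas phase lies 2.4 kcal/mol under the calculated value. On the same geometries the more reliable ωB97M-V/def2-TZVP gives this step a reaction energy of -49.3 kcal/mol.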